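What happens to the atoms of this molecule when it gives off its nitrogen, and how high is the barrier?

Let us read off which groups sit on and next to the reacting atoms in the reaction as drawn: `C[C@@H:8](c1ccoc1)[C:1](=O)[CH:9]=[N+:6]=[N-:2]>>C[C@@H:8](c1ccoc1)[CH:9]=[C:1]=O.[N:6]#[N:2]`. As drawn, from left to right, this step is a Wolff rearrangement.

The reactant holds a chain of three carbons, C8, C1 and C9, with C1 in the middle. C8 carries a methyl group, a hydrogen and a furan ring. That ring has five ring atoms, one of them oxygen, and its point of attachment is a ring carbon with no bond to the ring oxygen. C1 is a carbonyl carbon: it bears a doubly bonded oxygen and has C8 on one side and C9 on the other. C9 bears one hydrogen and is doubly bonded to N6. N6 carries a formal positive charge, and N2, the end atom of the chain, carries a formal negative charge.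

Now the changes. C9-N6 breaks, and C8-C1 breaks. The new bond is C8-C9, so the carbon with the methyl group and the furan ring is now joined to C9 in place of C1. The labelled structures draw C8 with the same arrangement on both sides, C9 standing where C1 stood. C1-C9 rises to a double bond. N6-N2 rises to a triple bond, and these two atoms stand apart as the neutral molecule `N#N`. In the other product, `C[C@H:8]([CH:9]=[C:1]=O)c1ccoc1`, C1 has two neighbours, the oxygen and C9, with a double bond to each.

In this class one molecule passes through the saddle point; level, geometries and harmonic frequencies: B3LYP-D3(BJ)/def2-SVP, gas phase; both barriers count from the reactant at its lowest located minimum. Added here is the change in zero-point energy, the energy that a molecule's vibrations keep even at absolute zero. 42.9 kcal/mol in electronic energy, 39.6 kcal/mol with zero-point energy: a correction of -3.3 kcal/mol. 104 reactions of the class are counted: their median correction is -3.6 kcal/mol, and four of five run from -3.9 kcal/mol to -3.3 kcal/mol. Among these reactions a correction of -3.6 kcal/mol brought the electronic barrier to the one with zero-point energy, within a margin of 0.3 kcal/mol, in at least four cases in five. Here: 39.3 kcal/mol with the median correction, 39.6 kcal/mol by the calculation: 0.3 kcal/mol apart, inside the margin. With the geometries unchanged, a better level, ωB97M-V/def2-TZVP, gives this step an electronic barrier of 34.9 kcal/mol.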